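In `N#CC[N:1]=[N+:8]=[N-:3].CC[C:4]#[C:6]C(=O)OC>>CC[c:4]1[n:3][n:8][n:1](CC#N)[c:6]1C(=O)OC`, a methylene group bearing a cyano group sits on N1 of the azide, and the alkyne carries an ethyl group on C4 and a methyl ester group on C6. The step drawn here, read from left to right, is a 1,3-dipolar cycloaddition of an azide to an alkyne. The azide is a chain of three nitrogens: N1 is the substituted end, N8 is the central atom with the formal positive charge, and N3 is the unsubstituted end with the formal negative charge. C4 and C6 are the two carbons of the triple bond, and neither bears hydrogen. The ester group is joined to C6 through its carbonyl carbon, and the ethyl group is joined to C4 through its methylene carbon. Two bonds form, each joining one end of the azide to one carbon of the alkyne: N1-C6 closes between the substituted nitrogen and the ester-bearing carbon, and N3-C4 closes between the unsubstituted nitrogen and the ethyl-bearing carbon. The triple bond C6-C4 and the double bonds N1-N8 and N8-N3 also change, and each is a ring bond in the product. The two molecules combine into one, and every atom is retained. The cyano group and the ester group stand outside the bonds that change. The product has a new five-membered triazole ring, with three adjacent nitrogens and two adjacent carbons, and it is drawn with no formal charges. N1 now bears its methylene group and C6, C6 bears the ester group and N1, and C4 bears the ethyl group and N3. Both barriers are electronic energies in the gas phase, counted from the separated molecules, on geometries from B3LYP-D3(BJ)/def2-SVP. Between M06-2X/def2-TZVP and ωB97M-V/def2-TZVP this step's barrier moves by -2.8 kcal/mol: from 20.1 kcal/mol to 17.3 kcal/mol. Its class, 131 steps computed alike, has a median of -2.7 kcal/mol for that change, with eight of ten from -3.2 kcal/mol to -2.3 kcal/mol: this step lies inside that span. For a next step of this class computed alike: add the class's median to the barrier at M06-2X/def2-TZVP and allow for 0.5 kcal/mol: in eight of ten or more of these steps the sum lay that near the barrier at ωB97M-V/def2-TZVP. This step's own sum, 17.4 kcal/mol, misses its barrier at ωB97M-V/def2-TZVP by 0.1 kcal/mol: within the allowance; without the median added the miss is 2.8 kcal/mol; this step is itself among the 131 steps counted.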